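The question is which bonds change in this step and what barrier it has in two kinds of calculation. In `COc1ccccc1[N+:8](=[CH2:3])[CH-:4]/[CH:2]=[CH:6]\[CH3:1]>>COc1ccccc1[N:8]([CH3:3])/[CH:4]=[CH:2]\[CH:6]=[CH2:1]`, N8 of the reactant carries three groups: a phenyl ring with a methoxy group on its ortho carbon, the methylene carbon C3 joined by a double bond, and C4, the carbanion carbon of the ylide. The step drawn here, read from left to right, is a [1,6] shift of hydrogen from a methyl group, cis to the dipole on the far carbon of the vinyl group, to the methylene end of a vinyl azomethine ylide, giving an N-methyl-1-aminodiene. N8 bears the formal positive charge and C4 the formal negative charge. C4 is bonded to C2, C2 is double-bonded to C6, and C6 holds the methyl carbon C1, which carries H1. H1-C1 breaks and H1-C3 forms. N8-C3 drops to a single bond, and so does C6-C2. C1-C6 rises to a double bond, as does C2-C4. The product is neutral: C3 is now a methyl group on N8, and C4, C2, C6 and C1 make up a diene that is attached to N8 through C4 and ends in the methylene carbon C1.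
The geometries come from B3LYP-D3(BJ)/def2-SVP; the barriers, electronic energies in the gas phase, count from the reactant at its lowest located minimum. From B3LYP-D3(BJ)/def2-SVP to B3LYP-D3(BJ)/def2-TZVP this step's barrier goes from 4.8 kcal/mol to 7.4 kcal/mol: by +2.6 kcal/mol. Computed alike, 127 steps of its class show a median move of +2.2 kcal/mol; eight of ten are found in the span from +1.8 kcal/mol to +2.5 kcal/mol: this step lies over the upper end of that span. The class's median added to the barrier at B3LYP-D3(BJ)/def2-SVP estimates the barrier at B3LYP-D3(BJ)/def2-TZVP for a next step computed alike, 0.4 kcal/mol being the allowance: no fewer than eight of ten counted steps lay within the allowance. Taken as it is, this step's barrier at B3LYP-D3(BJ)/def2-SVP misses the one at B3LYP-D3(BJ)/def2-TZVP by 2.6 kcal/mol; once the median is added the distance is 0.4 kcal/mol (the sum: 7.0 kcal/mol): within the allowance; that allowance is the span's longer side from the median: a step can lie beyond the end nearer the median and within the allowance. This step is itself among the 127 steps counted.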